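`CC(=O)[N-:7][N+:9](C)=[CH2:5].CC[C:2]#[CH:3]`

Start with the bonds, and read them off the labels. C5-C3 forms, and N7-C2 forms. That is the whole of the bond making between `CC(=O)[N-:7][N+:9](C)=[CH2:5]` and `CC[C:2]#[CH:3]`. What do the partners bring? C5 is the methylene end, joined by a double bond to the positively charged N9. N7 is the negatively charged nitrogen beside N9, and it carries the acetyl group. In the alkyne, C3 is the terminal carbon with its hydrogen, and C2 bears the ethyl group. C5-N9 drops to a single bond. The triple bond C3-C2 is drawn as a double bond in the product. What comes of that? You get `CC[C:2]1=[CH:3][CH2:5][N:9](C)[N:7]1C(C)=O`, a five-membered ring of three carbons and two nitrogens, with the formal charges gone.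

Now the energies, and you need a convention for them: unless something else is named, an energy here is an electronic energy at B3LYP-D3(BJ)/def2-SVP in the gas phase, and a barrier is counted from the separated molecules. The saddle point and the minima on both sides were optimised at that level, and every other level you meet below is a single point on those structures.

How high is the climb at the geometry's own level? The calculation finds a barrier of 8.1 kcal/mol in electronic energy above the separated molecules at B3LYP-D3(BJ)/def2-SVP in the gas phase. And where does the step end? Across the step the same level has a -64.7 kcal/mol reaction energy in electronic energy between the separate, relaxed molecules of the two sides at B3LYP-D3(BJ)/def2-SVP in the gas phase.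

What remains if you leave out the dispersion term? You then have a barrier of 15.6 kcal/mol in electronic energy above the separated molecules at B3LYP/def2-SVP//B3LYP-D3(BJ)/def2-SVP in the gas phase. Said as a shift, at B3LYP-D3(BJ)/def2-SVP, in electronic energy, the D3(BJ) dispersion term lowers the barrier, counted from the separated molecules, by 7.5 kcal/mol.

Which level comes next by name? Take the other hybrid with the same dispersion term, where the result is a barrier of 9.9 kcal/mol in electronic energy above the separated molecules at PBE0-D3(BJ)/def2-TZVP//B3LYP-D3(BJ)/def2-SVP in the gas phase. Against the geometry's own level, in electronic energy in the gas phase, the change from B3LYP-D3(BJ)/def2-SVP to PBE0-D3(BJ)/def2-TZVP//B3LYP-D3(BJ)/def2-SVP raises the barrier, counted from the separated molecules, by 1.8 kcal/mol. The reaction energy there comes out as a -66.5 kcal/mol reaction energy in electronic energy between the separate, relaxed molecules of the two sides at PBE0-D3(BJ)/def2-TZVP//B3LYP-D3(BJ)/def2-SVP in the gas phase.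

Next you meet one functional in two basis sets. For the first of the pair, in electronic energy in the gas phase, the change from B3LYP-D3(BJ)/def2-SVP to ωB97X-D/def2-SVP//B3LYP-D3(BJ)/def2-SVP raises the barrier, counted from the separated molecules, by 2.8 kcal/mol. For the second, in electronic energy in the gas phase, the change from B3LYP-D3(BJ)/def2-SVP to ωB97X-D/def2-TZVP//B3LYP-D3(BJ)/def2-SVP raises the barrier, counted from the separated molecules, by 5.7 kcal/mol.

One level is left. What does it give for this same saddle point? Its single points yield a barrier of 12.5 kcal/mol in electronic energy above the separated molecules at M06-2X/6-311+G(d,p)//B3LYP-D3(BJ)/def2-SVP in the gas phase. Beside that barrier stands a -61.7 kcal/mol reaction energy in electronic energy between the separate, relaxed molecules of the two sides at M06-2X/6-311+G(d,p)//B3LYP-D3(BJ)/def2-SVP in the gas phase. As for the shift, in electronic energy in the gas phase, the change from B3LYP-D3(BJ)/def2-SVP to M06-2X/6-311+G(d,p)//B3LYP-D3(BJ)/def2-SVP raises the barrier, counted from the separated molecules, by 4.4 kcal/mol.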